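The forecaster thought at once of a five-membered ring closing across a carbon-carbon double bond, and it pictured the step as drawn: `[CH:8]#[N+:1][S-:4].O=C/[CH:7]=[CH:3]/c1ccco1>>O=C[C@H:7]1[S:4][N:1]=[CH:8][C@@H:3]1c1ccco1`.

The step drawn here, read from left to right, is a 1,3-dipolar cycloaddition of a nitrile sulfide to an alkene.

Partner A is `[CH:8]#[N+:1][S-:4]`, which bears N1, S4 and C8, and partner B is `O=C/[CH:7]=[CH:3]/c1ccco1`, which bears C3 and C7.

The structures themselves settle which atoms are involved. In partner A, N1 stands between C8 and S4, with a formal positive charge on N1 and a formal negative charge on S4. In partner B, C3 bears the furan ring and C7 bears the aldehyde group. Two bonds form, C8-C3 and S4-C7. C3-C7 drops to a single bond, and C8-N1, drawn triple in partner A, is drawn double in the product. The new ring consists of S4, N1, C8, C3 and C7.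

The forecaster reasoned that C3, the carbon beta to the carbonyl group, should be electron-poor. It judged that the furyl group should stabilise any partial positive charge on that same carbon. The forecaster thought of C8 as the harder, more tightly bound end of the dipole, and it expected C8-C3 to be the shorter of the forming bonds. The forecaster pictured S4 as large, soft and polarizable, and it expected S4-C7 to form later and to be long at the transition state. The forecaster reasoned that a nitrile sulfide should be a very reactive dipole with a small frontier gap, and it concluded that this reactivity should set the height of the barrier. The forecaster expected the furan to raise the highest occupied level of the alkene slightly, and it thought the aldehyde should keep the lowest unoccupied level low. The forecaster inferred an early transition state from the two long forming bonds and the unclosed ring.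

What, then, does the saddle point look like? It has a single imaginary frequency of 345i cm-1, and the transition state is s-cis, with the oxygen of the carbonyl group on C7 on the same side of its bond to C7 as the double bond C3-C7. Of the stretching of the two forming bonds in the imaginary mode, C8-C3 makes up 84%.

How far apart do the reacting atoms stand? The path ends with C8-C3 measuring 1.53 Å at the product end of the path, and its saddle point has C8-C3 measuring 2.15 Å at the transition state. The forecast of 2.22 Å for C8-C3 came out 0.07 Å too long, which counts as a hit.

The sulfur end of the new ring comes next. Its product geometry has S4-C7 measuring 1.87 Å at the product end of the path, and the optimised saddle point has S4-C7 measuring 2.77 Å at the transition state. The forecast of 2.60 Å for S4-C7 came out 0.17 Å too short.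

How far have the bonds travelled in electronic terms? By bond order is meant the Wiberg bond order in the IAO basis, by charge the IAO charge, at B3LYP-D3(BJ)/def2-SVP. The saddle point shows C8-C3 with a bond order of 0.32 at the transition state and S4-C7 with a bond order of 0.22. The two bonds inherited from the reactants appear as C8-N1 with a bond order of 2.21 and C3-C7 with a bond order of 1.46. C8-C3 has covered 33% of the way to its product bond order, and S4-C7 has covered 24% of the way to its product bond order. On average the two forming bonds stand at 28% of their change in bond order. The blind forecast that the transition state would be early holds: this is an early transition state.

Does charge pass between the partners on the way there? Partner A has given up 0.09 e of charge at the transition state, and partner B has taken up 0.09 e of charge at the transition state. On the sulfur atom, the calculation has -0.08 e on S4 at the reactant end of the path, then 0.08 e on S4 at the transition state.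

The energies remain. The level is ωB97M-V/def2-TZVP//B3LYP-D3(BJ)/def2-SVP in the gas phase and the energies are given in electronic energy, unless something else is named; a barrier is counted from the separated molecules. What does it cost to bring the two partners into the geometry of the saddle point? The 14.2 kcal/mol of electronic energy to distort partner A, the 5.4 kcal/mol of electronic energy to distort partner B and the electronic interaction energy of -16.6 kcal/mol between them add up to the barrier of 3.0 kcal/mol in electronic energy above the separated molecules at B3LYP-D3(BJ)/def2-SVP in the gas phase. The electronic distortion energy of partner A at B3LYP-D3(BJ)/def2-SVP in the gas phase, 14.2 kcal/mol, is larger than that of partner B, 5.4 kcal/mol.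

The whole step comes with a reaction energy of -46.2 kcal/mol in electronic energy between the separate, relaxed molecules of the two sides at ωB97M-V/def2-TZVP//B3LYP-D3(BJ)/def2-SVP in the gas phase.

Two continuum media were also applied to the saddle point and its minima. Going from the gas phase to the SMD (solvation model based on density) continuum model of toluene at B3LYP-D3(BJ)/def2-SVP, in electronic energy, raises the barrier, counted from the separated molecules, by 2.3 kcal/mol. Going from the gas phase to the SMD (solvation model based on density) continuum model of acetonitrile at B3LYP-D3(BJ)/def2-SVP, in electronic energy, raises the barrier, counted from the separated molecules, by 3.5 kcal/mol.

How high is the climb in the gas phase across the methods? With the saddle point and the minima on both sides kept as optimised at B3LYP-D3(BJ)/def2-SVP, the barrier in electronic energy above the separated molecules in the gas phase comes to 3.0 kcal/mol at B3LYP-D3(BJ)/def2-SVP, 7.2 kcal/mol at M06-2X/6-311+G(d,p), 8.5 kcal/mol at ωB97X-D/6-311+G(d,p), 6.4 kcal/mol at ωB97X-D/def2-SVP and 7.1 kcal/mol at ωB97M-V/def2-TZVP. The blind forecast of 12.5 kcal/mol for the barrier in electronic energy above the separated molecules at ωB97M-V/def2-TZVP//B3LYP-D3(BJ)/def2-SVP in the gas phase came out 5.4 kcal/mol too high.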